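Let us start with what the drawing tells us. Here is `Oc1ccc(/[CH:3]=[CH:7]/[CH2:1][O:9][CH:4]=[CH2:6])cc1`. C3 carries the hydroxyphenyl ring and is doubly bonded to C7. C7 is joined to the methylene carbon C1, and C1 hangs on the ether oxygen O9. On the other side of O9 sits a vinyl group, C4 and then the terminal methylene C6. The product on the board is `Oc1ccc([C@@H:3]([CH2:6][CH:4]=[O:9])[CH:7]=[CH2:1])cc1`.

Reading one drawing against the other, C6-C3 is the new bond, and O9-C1 breaks. C4-O9 rises to a double bond, giving the aldehyde, and C1-C7 rises to a double bond, giving the terminal vinyl group. C6-C4 drops to a single bond. C7-C3 drops to a single bond. C3 ends up as the stereocentre, holding the aryl ring, the vinyl group and the chain to the aldehyde. At the saddle point the reacting atoms form a ring of six atoms, and its shape in the optimised structure is a chair.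

Now we need an energy, and we fix our convention before we write any down: unless something else is named, an energy here is an electronic energy at B3LYP-D3(BJ)/def2-SVP in the gas phase, and a barrier is counted from the reactant at its lowest located minimum. How high is the climb to that chair, and what does the step give back? For the climb, the optimisation yields a barrier in electronic energy above the reactant at its lowest located minimum at B3LYP-D3(BJ)/def2-SVP in the gas phase that comes to 27.7 kcal/mol. For the whole step we have a -10.0 kcal/mol reaction energy in electronic energy between the separate, relaxed molecules of the two sides at B3LYP-D3(BJ)/def2-SVP in the gas phase.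

What do the other levels say of the same saddle point and the same minima? How far does each number stand from the one above? We keep the basis set and change the functional to begin with. That single point returns a barrier in electronic energy above the reactant at its lowest located minimum at PBE0-D3(BJ)/def2-SVP//B3LYP-D3(BJ)/def2-SVP in the gas phase that comes to 31.3 kcal/mol. Set against our starting value, in electronic energy in the gas phase, the change from B3LYP-D3(BJ)/def2-SVP to PBE0-D3(BJ)/def2-SVP//B3LYP-D3(BJ)/def2-SVP raises the barrier, counted from the reactant at its lowest located minimum, by 3.6 kcal/mol. The step itself comes with a -11.0 kcal/mol reaction energy in electronic energy between the separate, relaxed molecules of the two sides at PBE0-D3(BJ)/def2-SVP//B3LYP-D3(BJ)/def2-SVP in the gas phase.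

Next we keep that functional and change the basis set. We now write down a barrier in electronic energy above the reactant at its lowest located minimum at PBE0-D3(BJ)/def2-TZVP//B3LYP-D3(BJ)/def2-SVP in the gas phase that comes to 29.2 kcal/mol. Here in electronic energy in the gas phase, the change from B3LYP-D3(BJ)/def2-SVP to PBE0-D3(BJ)/def2-TZVP//B3LYP-D3(BJ)/def2-SVP raises the barrier, counted from the reactant at its lowest located minimum, by 1.5 kcal/mol. Beside it stands a -11.2 kcal/mol reaction energy in electronic energy between the separate, relaxed molecules of the two sides at PBE0-D3(BJ)/def2-TZVP//B3LYP-D3(BJ)/def2-SVP in the gas phase.

Then the two range-separated levels. One of them has a barrier in electronic energy above the reactant at its lowest located minimum at ωB97X-D/6-311+G(d,p)//B3LYP-D3(BJ)/def2-SVP in the gas phase that comes to 32.0 kcal/mol, and in electronic energy in the gas phase, the change from B3LYP-D3(BJ)/def2-SVP to ωB97X-D/6-311+G(d,p)//B3LYP-D3(BJ)/def2-SVP raises the barrier, counted from the reactant at its lowest located minimum, by 4.3 kcal/mol. Its value for the step is a -14.7 kcal/mol reaction energy in electronic energy between the separate, relaxed molecules of the two sides at ωB97X-D/6-311+G(d,p)//B3LYP-D3(BJ)/def2-SVP in the gas phase. The other has a barrier in electronic energy above the reactant at its lowest located minimum at ωB97M-V/def2-TZVP//B3LYP-D3(BJ)/def2-SVP in the gas phase that comes to 33.2 kcal/mol. For the step it has a -13.0 kcal/mol reaction energy in electronic energy between the separate, relaxed molecules of the two sides at ωB97M-V/def2-TZVP//B3LYP-D3(BJ)/def2-SVP in the gas phase. As for the distance from where we began, in electronic energy in the gas phase, the change from B3LYP-D3(BJ)/def2-SVP to ωB97M-V/def2-TZVP//B3LYP-D3(BJ)/def2-SVP raises the barrier, counted from the reactant at its lowest located minimum, by 5.4 kcal/mol.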